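Which bonds have to be made and broken in `C[C:9]1([CH3:3])C[N:6]1[CH3:5]>>C[C:9]1=[N+:6]([CH2-:5])C1.[CH4:3]`, and what does each labelled atom bear once they have changed?

What changes in this step is this: a carbon-hydrogen bond forms, a carbon-carbon bond breaks, a carbon-hydrogen bond breaks and a carbon-nitrogen single bond becomes a double bond; the class of this step holds steps that start from one molecule, taken from two public data sets and computed anew, that share one pattern of such changes with it. Of a structure only the changing bonds, and which of them have an atom in common, decide on membership; 9 non-hydrogen atoms is the largest member's size.

C3-H5 has to be made; C5-H5 and C9-C3 have to be broken. The reactant, `[CH3:5][N:6]1C[C:9]1(C)[CH3:3]`, is an aziridine, a three-membered ring of N6, C9 and one unlabelled methylene carbon. Every bond in it is drawn single, and it holds no formal charge. N6 carries no hydrogen: it is joined by three single bonds, to C9, to the ring methylene carbon and to the methyl group C5, whose three hydrogens include H5. C9 carries no hydrogen either and bears two methyl groups, C3 and an unlabelled one. The two atoms that have to meet are H5, on the group at nitrogen, and C3, on the neighbouring ring carbon. One molecule gives two. C3 and H5 end up in methane, `[CH4:3]`, a molecule of its own in which C3 bears four hydrogens. N6-C9 rises to a double bond. The other product, `[CH2-:5][N+:6]1=[C:9](C)C1`, is new in that double bond inside the three-membered ring and in its two formal charges: positive on N6 and negative on C5, now a methylene end with two hydrogens. C9 now bears one methyl group. At the saddle point the reacting atoms H5, C3, C9, N6 and C5 form a ring of five atoms.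

B3LYP-D3(BJ)/def2-SVP for energies, geometries and harmonic frequencies alike, an ideal gas at 298.15 K and 1 atm; in this class one molecule passes through the saddle point, and barriers count from the minimum at the reactant end of the path. Zero-point energy, thermal enthalpy and entropy all change on the way up; the first two changes, and minus the temperature times the third, make the electronic barrier a free energy of activation. The electronic barrier of this step, 91.4 kcal/mol, becomes 85.2 kcal/mol in free energy: the correction amounts to -6.2 kcal/mol. One molecule keeps its translation and nearly all its rotation: the entropy term alone comes to -0.8 kcal/mol. Counted over 38 of the class's steps, the correction has a median of -5.9 kcal/mol; the middle four fifths reach from -7.3 kcal/mol to -3.7 kcal/mol; the step told here lies inside that range. With only the electronic barrier of a further step in hand: take off 5.9 kcal/mol, keep 2.2 kcal/mol as margin; at least four of five counted steps lay inside. 91.4 kcal/mol less 5.9 kcal/mol leaves 85.5 kcal/mol; computed: 85.2 kcal/mol; the gap, 0.3 kcal/mol, lies inside the margin.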